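The forecaster reasoned from the drawn structures and the changing bonds alone. It reasoned with no length, no orbital energy and no barrier in hand.

Drawn with labels on the reacting atoms, the step is `O=[N+]([O-])c1cccc(-[c:7]2[n:5][n:1][cH:8][n:4][n:2]2)c1.C[C:3]#[CH:11]>>C[C:3]1=[CH:11][C@:7]2(c3cccc([N+](=O)[O-])c3)[N:5]=[N:1][C@H:8]1[N:4]=[N:2]2`. The step drawn here, read from left to right, is a Diels-Alder reaction of an azine with an alkyne. Partner A is `O=[N+]([O-])c1cccc(-[c:7]2[n:5][n:1][cH:8][n:4][n:2]2)c1`, which bears N1, N2, N4, N5, C7 and C8, and partner B is `[CH:11]#[C:3]C`, which bears C3 and C11.

What can be read off the drawing? Partner A is a six-membered ring of four nitrogens and two carbons, in the sequence C7, N5, N1, C8, N4, N2. C7 carries the nitrophenyl ring and C8 carries a hydrogen. Partner B has the triple bond C11-C3, with a methyl group on C3 and a hydrogen on C11. Two bonds form, C7-C11 and C8-C3. In the product C11-C3 is a double bond, N5-N1 and N2-N4 are double bonds, and C7 and C8 each have four neighbours.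

How easily should this pair react? The forecaster reasoned that the nitrophenyl group on C7 would pull electron density out of the ring. It reasoned that this pull would lower the empty orbital of partner A. The forecaster thought that the methyl group on C3 would raise the filled orbital of partner B only a little. It inferred its figure for the barrier from this nitro-activated ring meeting a weakly donating partner.

Where should the two new bonds stand at the transition state? The forecaster thought that the methyl group would help C3 carry positive character. It concluded that C11 would be the more nucleophilic end of partner B, and that this would favour a short C7-C11. The forecaster argued that the aryl group on C7 would get in the way. It expected the open carbon C8 to allow a closer approach, which would favour a short C8-C3. The forecaster judged that these pulls would largely cancel. It expected C8-C3 to be slightly shorter than C7-C11.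

How far along should the transition state lie? The forecaster pictured forming bonds still well away from their product distance. It pictured the ring of partner A as only partly disrupted. It concluded that the transition state would be central.

How many stages does the path have? The path has a single stage.

What are the distances at the saddle point? The optimised structure has a C7-C11 distance of 2.17 Å at the transition state, and the path ends with a C7-C11 distance of 1.50 Å at the product end of the path. The blind forecast of 2.27 Å for C7-C11 at the transition state proved 0.10 Å too long, which counts as a hit.

The other new bond shows a C8-C3 distance of 2.15 Å, and the path ends with a C8-C3 distance of 1.50 Å at the product end of the path. The blind forecast of 2.20 Å for C8-C3 at the transition state proved 0.05 Å too long, which counts as a hit.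

How far have the bonds come in electronic terms? The bond orders are of Wiberg's kind, in the IAO basis, at B3LYP-D3(BJ)/def2-SVP. The two new bonds show a C7-C11 bond order of 0.33 at the transition state and a C8-C3 bond order of 0.33. Around the ring, the calculation has an N2-N4 bond order of 1.61 and an N5-N1 bond order of 1.61. Partner B keeps a C11-C3 bond order of 2.45. C7-C11 has covered 32% of the way to its product bond order, and C8-C3 has covered 33% of the way to its product bond order. On average the two forming bonds stand at 33% of their change in bond order. The blind forecast that the transition state would be central does not hold: this is an early transition state.

Now the energies: the setting, unless another is named: electronic energy, ωB97M-V/def2-TZVP//B3LYP-D3(BJ)/def2-SVP, the gas phase, with a barrier measured from the separated molecules.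

What does it cost to deform the two partners into their shapes at the saddle point? The electronic distortion energy of partner B at B3LYP-D3(BJ)/def2-SVP in the gas phase, 11.7 kcal/mol, is smaller than that of partner A, 19.7 kcal/mol. Set against these stands an electronic interaction energy of -17.4 kcal/mol between the two distorted partners at the transition state at B3LYP-D3(BJ)/def2-SVP in the gas phase.

Which pair of orbitals lies closer across the two partners? The gap from the HOMO of partner B to the LUMO of partner A at B3LYP-D3(BJ)/def2-SVP, 3.9 eV, is smaller than the gap from the HOMO of partner A to the LUMO of partner B at B3LYP-D3(BJ)/def2-SVP, 8.1 eV.

What separates the two ends of the step? The calculation places between them a reaction energy of -37.1 kcal/mol at ωB97M-V/def2-TZVP//B3LYP-D3(BJ)/def2-SVP in the gas phase, in electronic energy, between the separate, relaxed molecules of the two sides.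

How high is the climb from the separated molecules? On the geometries optimised at B3LYP-D3(BJ)/def2-SVP, the saddle point's and those of the minima on both sides, the barrier in electronic energy above the separated molecules in the gas phase comes to 14.1 kcal/mol at B3LYP-D3(BJ)/def2-SVP, 15.4 kcal/mol at M06-2X/6-311+G(d,p), 14.3 kcal/mol at M06-2X/6-31G(d), 17.8 kcal/mol at ωB97X-D/6-311+G(d,p) and 17.0 kcal/mol at ωB97M-V/def2-TZVP. The blind forecast of 21.0 kcal/mol for the barrier in electronic energy above the separated molecules at ωB97M-V/def2-TZVP//B3LYP-D3(BJ)/def2-SVP in the gas phase proved 4.0 kcal/mol too high.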